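`CO[C:3](=[CH2:1])[O:4][CH2:5][C:7]#[C:6]c1ccc(F)cc1`

Six atoms make up the ring in which the bonds change, C1, C3, O4, C5, C7 and C6, and the reaction as drawn is `CO[C:3](=[CH2:1])[O:4][CH2:5][C:7]#[C:6]c1ccc(F)cc1>>CO[C:3]([CH2:1][C:6](c1ccc(F)cc1)=[C:7]=[CH2:5])=[O:4]`. C1-C6 forms and O4-C5 breaks. C3-O4 rises to a double bond and C1-C3 drops to a single bond. C5-C7 rises to a double bond, and C7-C6 goes from triple to double.

The step drawn here, read from left to right, is a propargyl Claisen-type [3,3]-sigmatropic rearrangement to an allene.

How high is the barrier of this one saddle point? Does it remain one number when the kind of energy or the level of theory changes? And where does the step end?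

The height needs a convention. What follows is electronic energy at ωB97M-V/def2-TZVP on geometries from B3LYP-D3(BJ)/def2-SVP in the gas phase, with each barrier counted from the reactant at its lowest located minimum, wherever nothing else is named. On that footing the calculation finds a barrier of 25.6 kcal/mol above the reactant at its lowest located minimum, in electronic energy at ωB97M-V/def2-TZVP//B3LYP-D3(BJ)/def2-SVP in the gas phase.

What does zero-point energy do to this height? Its inclusion gives a barrier of 23.9 kcal/mol above the reactant at its lowest located minimum, in electronic energy with zero-point energy at ωB97M-V/def2-TZVP//B3LYP-D3(BJ)/def2-SVP in the gas phase.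

What is the enthalpy of activation? It is the heat taken up at constant pressure on the way to the transition state. For this step the value is a barrier of 23.6 kcal/mol above the reactant at its lowest located minimum, in enthalpy at ωB97M-V/def2-TZVP//B3LYP-D3(BJ)/def2-SVP in the gas phase.

What does free energy make of the saddle point? The harmonic treatment yields a barrier of 25.4 kcal/mol above the reactant at its lowest located minimum, in free energy (harmonic, 1 atm) at ωB97M-V/def2-TZVP//B3LYP-D3(BJ)/def2-SVP in the gas phase. With the low modes treated apart, the step has a barrier of 24.6 kcal/mol above the reactant at its lowest located minimum, in free energy (low modes after Grimme, 1 atm) at ωB97M-V/def2-TZVP//B3LYP-D3(BJ)/def2-SVP in the gas phase.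

Does the standard state change either value? The harmonic treatment then yields a barrier of 25.4 kcal/mol above the reactant at its lowest located minimum, in free energy (harmonic, 1 M) at ωB97M-V/def2-TZVP//B3LYP-D3(BJ)/def2-SVP in the gas phase. The low-mode treatment yields a barrier of 24.6 kcal/mol above the reactant at its lowest located minimum, in free energy (low modes after Grimme, 1 M) at ωB97M-V/def2-TZVP//B3LYP-D3(BJ)/def2-SVP in the gas phase.

What do other levels make of the same structures? Keeping the structures of the saddle point and of the minima on both sides as B3LYP-D3(BJ)/def2-SVP gave them, the barrier in electronic energy above the reactant at its lowest located minimum in the gas phase is 20.7 kcal/mol at B3LYP-D3(BJ)/def2-SVP, 22.1 kcal/mol at B3LYP/6-31G(d), 17.7 kcal/mol at B3LYP-D3(BJ)/6-31G(d), 23.0 kcal/mol at PBE0-D3(BJ)/def2-SVP and 25.6 kcal/mol at ωB97M-V/def2-TZVP.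

How does each stand against the level that supplied the geometries? Taken singly, with B3LYP-D3(BJ)/def2-SVP as the reference, B3LYP/6-31G(d)//B3LYP-D3(BJ)/def2-SVP gives a barrier, counted from the reactant at its lowest located minimum, that is 1.4 kcal/mol higher, in electronic energy in the gas phase. Likewise, with B3LYP-D3(BJ)/def2-SVP as the reference, B3LYP-D3(BJ)/6-31G(d)//B3LYP-D3(BJ)/def2-SVP gives a barrier, counted from the reactant at its lowest located minimum, that is 3.0 kcal/mol lower, in electronic energy in the gas phase. And with B3LYP-D3(BJ)/def2-SVP as the reference, PBE0-D3(BJ)/def2-SVP//B3LYP-D3(BJ)/def2-SVP gives a barrier, counted from the reactant at its lowest located minimum, that is 2.3 kcal/mol higher, in electronic energy in the gas phase.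

Where does the step lead, once past the saddle point?

The step shows a reaction energy of -40.0 kcal/mol between the minima at the two ends of the path, in electronic energy at ωB97M-V/def2-TZVP//B3LYP-D3(BJ)/def2-SVP in the gas phase.

It also shows a reaction energy of -41.3 kcal/mol between the minima at the two ends of the path, in electronic energy at B3LYP-D3(BJ)/def2-SVP in the gas phase.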